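We start with the reactant side as drawn, inside the whole reaction: `[H]/N=[CH:5]/[N:7]([O-:8])[C:3]#[NH+]>>[H]/N=[C:3](\[CH:5]=N\[H])[N:7]=[O:8]`. On the left a central nitrogen carries three things: an oxide oxygen with a formal negative charge, a formimidoyl carbon that is double-bonded to an imine nitrogen, and a nitrilium carbon triple-bonded to a protonated, formally positive nitrogen. On the right stands a nitroso group on a carbon chain with two imine ends. C3-C5 forms and C5-N7 breaks.

Reactant end of the path, transition state, product end: in that order, the Wiberg orders (IAO basis, at B3LYP-D3(BJ)/def2-SVP) of the bonds that change: C3-C5 0.01, 0.35, 0.99; C5-N7 0.94, 0.43, 0.02; C3-N7 1.42, 1.32, 0.99; N7-O8 1.17, 1.47, 1.89. The bond from C3 to the nitrilium nitrogen also changes, dropping from triple to double in the drawing.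

C5 is the formimidoyl carbon, bonded to the central nitrogen N7 on the left and to the former nitrilium carbon C3 on the right, and in the calculation at the transition state C5-N7, which breaks, has gone through 56% of its change in bond order, the most among the bonds that form or break, and C3-C5, which forms, through 35%, the least. The synchronicity at the transition state is 0.77: it is counted only over the bonds that form or break (C3-C5 and C5-N7), not over those that only change their order, and 1 would mean that all of them have gone through the same share of their change in bond order. The three atoms C3, C5 and N7 make up the ring at the saddle point, while N7-O8 lies outside that ring. The transition state has a single imaginary frequency of 564i cm-1; the stretching of the two forming and breaking bonds in that mode is shared about evenly: C3-C5 51%, C5-N7 49%.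

The IAO charges on the labelled atoms, at B3LYP-D3(BJ)/def2-SVP, in e, again at the reactant end of the path, the transition state and the product end: C3 0.26, 0.25, 0.20; C5 0.13, 0.06, 0.00; N7 0.18, 0.14, 0.08; O8 -0.54, -0.37, -0.23.

O8 is the oxide oxygen of the drawing, the atom that ends up in the nitroso group, and we find that the largest shift toward positive charge among the labelled atoms on the way to the transition state is O8's: 0.17 e. O8 is attached to N7 and sits next to the C5-N7 bond. By the transition state about half of the shift in charge on the labelled atoms has taken place.

For the passage of the formimidoyl group from N7 to C3, the computed path has a barrier of 35.8 kcal/mol in electronic energy above the minimum at the reactant end of the path at ωB97M-V/def2-TZVP//B3LYP-D3(BJ)/def2-SVP in the gas phase.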